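What could the forecaster see? It saw the structures, the bonds that change, the level and the medium; it saw no number of the calculation. The step in question is `NC(=O)/[C:6](=[CH:1]\CCC[CH:9]=[CH2:5])[CH:4]=[CH2:8]>>NC(=O)[C:6]1=[CH:4][CH2:8][CH2:5][C@@H:9]2CCC[C@@H:1]21`.

As drawn, from left to right, this step is an intramolecular Diels-Alder reaction.

Some things can be read straight from the drawing. A conjugated chain runs through C8, C4, C6 and C1, and a carboxamide group sits on C6. A three-carbon tether leads from C1 to C9, and C9 is doubly bonded to the terminal carbon C5. Two bonds form, C1-C9 and C8-C5. In the drawn product, C6-C4 rises to a double bond, while C1-C6, C4-C8 and C9-C5 each drop to a single bond. The product, `NC(=O)C1=CCC[C@@H]2CCC[C@H]12`, has a six-membered ring sharing a bond with a five-membered ring. The drawing stops there. How high is the barrier, how long are the new bonds at the saddle point, and where does that point lie between reactant and product? Each of these had to be reasoned out.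

The forecaster reasoned that the alkene carried no activating group and that the amide could only mildly polarize the system. The forecaster concluded that the barrier should be that of an essentially unassisted reaction, lowered somewhat by the tether and raised a little by closing so short a chain. For the lengths, the forecaster reasoned that C1-C9 would be the shorter forming bond, since the tether would hold C1 and C9 close and C9 would be the better stabilized centre; this second reason is mistaken, as the better stabilized centre normally lags in forming its bond. C8-C5 should stay the longer one, because the tether would not pull its two terminal carbons together. The forecaster judged that the transition state should be central.

What has to be fixed before any energy can be trusted? The convention comes first: unless something else is named, an energy here is an electronic energy at ωB97M-V/def2-TZVP on geometries from B3LYP-D3(BJ)/def2-SVP in the gas phase and a barrier is counted from the reactant at its lowest located minimum. The climb comes out as a 23.6 kcal/mol barrier at ωB97M-V/def2-TZVP//B3LYP-D3(BJ)/def2-SVP in the gas phase, in electronic energy, above the reactant at its lowest located minimum.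

The blind forecast of 27.0 kcal/mol for the barrier in electronic energy above the reactant at its lowest located minimum at ωB97M-V/def2-TZVP//B3LYP-D3(BJ)/def2-SVP in the gas phase came out 3.4 kcal/mol too high.

And what does the whole step come to? Its balance is a reaction energy of -42.7 kcal/mol at ωB97M-V/def2-TZVP//B3LYP-D3(BJ)/def2-SVP in the gas phase, in electronic energy, between the reactant and the product, each at its lowest located minimum.

Next, the geometry, taken one bond at a time. The optimised saddle point has C1-C9 at 2.28 Å at the transition state, beside C1-C9 at 1.56 Å at the product end of the path.

The blind forecast of 2.15 Å for C1-C9 at the transition state came out 0.13 Å too short, which counts as a hit.

The second new bond appears with C8-C5 at 2.23 Å, beside C8-C5 at 1.54 Å at the product end of the path.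

The blind forecast of 2.35 Å for C8-C5 at the transition state came out 0.12 Å too long, which counts as a hit.

Set side by side, C1-C9 at the transition state, 2.28 Å, is longer than C8-C5, 2.23 Å.

Distances alone leave a question open: how far has each bond come in electronic terms? As to the terms used, the charges are IAO charges and the bond orders are of Wiberg's kind, in the IAO basis, at B3LYP-D3(BJ)/def2-SVP. The saddle point shows C1-C9 with a bond order of 0.32 at the transition state and C8-C5 with a bond order of 0.37. It also shows C6-C4 with a bond order of 1.32, C1-C6 with a bond order of 1.45 and C4-C8 with a bond order of 1.52. The alkene carbons have C9-C5 with a bond order of 1.54.

Has charge moved on the terminal carbons? One of them pairs -0.28 e on C8 at the reactant end of the path with -0.25 e on C8 at the transition state. The other pairs -0.29 e on C5 at the reactant end of the path with -0.26 e on C5 at the transition state.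

What remains is to place the saddle point on the path. C1-C9 has covered 33% of the way to its product bond order, and C8-C5 has covered 37% of the way to its product bond order. In the calculation, at the transition state, C8-C5 and C1-C9 are about equally far along, with a synchronicity of 0.94 at the transition state. As for the course of the step, along the path the bonds change in one stage. On average the two forming bonds stand at 35% of their change in bond order at the transition state.

The blind forecast that the transition state would be central does not hold: this is an early transition state.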